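`C/C=[C:1](\[O:3][CH:4]=[CH2:7])[NH2:2]`

Let me list the bonds. C7-H2 forms. N2-H2 breaks. C1-O3 breaks. That is the core of it, and I write the whole step down as `C/C=[C:1](\[O:3][CH:4]=[CH2:7])[NH2:2]>>CC=[C:1]=[NH:2].[CH3:7][CH:4]=[O:3]`.

Now I read the starting molecule, `C/C=[C:1](\[O:3][CH:4]=[CH2:7])[NH2:2]`. C1 carries the amino nitrogen N2 and the ether oxygen O3. O3 is joined to C4, and C4 is doubly bonded to C7, a methylene end. H2 sits on N2. I trace the chain: H2, N2, C1, O3, C4, C7. Six atoms. H2 goes from one end of this chain to the other end, so at the saddle point the reacting atoms form a ring of six atoms.

What else changes as drawn? C1-N2 rises to a double bond. C4-O3 rises to a double bond. C7-C4 drops to a single bond. Two fragments result. One is `CC=[C:1]=[NH:2]`, which keeps C1 and N2. The other is `[CH3:7][CH:4]=[O:3]`, which takes O3, C4, C7 and H2.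

The structures of the saddle point and of the minima on both sides were optimised at B3LYP-D3(BJ)/def2-SVP. The other levels are single points on those structures.

I need a convention for what comes next: energies are given in electronic energy at B3LYP-D3(BJ)/def2-SVP in the gas phase, unless something else is named, and a barrier is counted from the minimum at the reactant end of the path.

My questions are these. How high is the barrier? How far does the number differ from one level to the next?

I take the shifts to begin with. For the same method without its dispersion term, going from B3LYP-D3(BJ)/def2-SVP to B3LYP/def2-SVP//B3LYP-D3(BJ)/def2-SVP, in electronic energy in the gas phase, moves the barrier, counted from the minimum at the reactant end of the path, by 0.0 kcal/mol, which counts as about the same. Next level: going from B3LYP-D3(BJ)/def2-SVP to M06-2X/def2-TZVP//B3LYP-D3(BJ)/def2-SVP, in electronic energy in the gas phase, raises the barrier, counted from the minimum at the reactant end of the path, by 7.1 kcal/mol.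

Now the barriers themselves, in one line: keeping the structures of the saddle point and of the minima on both sides as B3LYP-D3(BJ)/def2-SVP gave them, the barrier in electronic energy above the minimum at the reactant end of the path in the gas phase is 43.0 kcal/mol at B3LYP-D3(BJ)/def2-SVP, 43.1 kcal/mol at B3LYP/def2-SVP and 50.2 kcal/mol at M06-2X/def2-TZVP.

What does the step cost or give back from end to end? At the geometry's own level I find a reaction energy in electronic energy between the minima at the two ends of the path at B3LYP-D3(BJ)/def2-SVP in the gas phase that comes to 8.6 kcal/mol. The second level has a reaction energy in electronic energy between the minima at the two ends of the path at B3LYP/def2-SVP//B3LYP-D3(BJ)/def2-SVP in the gas phase that comes to 7.2 kcal/mol. The third level has a reaction energy in electronic energy between the minima at the two ends of the path at M06-2X/def2-TZVP//B3LYP-D3(BJ)/def2-SVP in the gas phase that comes to 10.7 kcal/mol.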